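The reaction as drawn is `CO[C:2]#[CH:3].C1CC1O[BH:6]OC1CC1>>CO[C:2](=[CH2:3])[B:6](OC1CC1)OC1CC1`. C2 carries a methoxy group, and C3 carries one hydrogen. B6 carries H6 and two oxygens. Each of those oxygens bears a cyclopropyl group. In this step the C2-B6 bond and the C3-H6 bond form, the B6-H6 bond breaks, and C2-C3 drops to a double bond.

The step drawn here, read from left to right, is a hydroboration of an alkyne by a free monomeric borane, boron and hydrogen adding to one side over four centres.

What should this step cost? The forecaster reasoned that the oxygen lone pairs feed the empty orbital on boron, which should leave B6 a weak electrophile. It reasoned that this should raise the barrier above that of a simple borane. The forecaster argued that boron lands here on the oxygen-bearing carbon, and that positive charge should then develop at the terminal C3 with no donor beside it.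

What should the step release? The forecaster reasoned that exchanging a weak pi bond and the B6-H6 bond for the two new bonds should make the step run downhill. It mistakenly expected the product to gain some conjugation between the oxygen and the empty orbital on boron, though the methoxy oxygen and B6 both sit on C2 and are only cross-conjugated.

How high is the barrier, then? For the energies that come now, unless something else is named, an energy here is an electronic energy at ωB97M-V/def2-TZVP on geometries from B3LYP-D3(BJ)/def2-SVP in the gas phase, and a barrier is counted from the separated molecules. The calculation finds a 29.9 kcal/mol barrier in electronic energy above the separated molecules at ωB97M-V/def2-TZVP//B3LYP-D3(BJ)/def2-SVP in the gas phase. The blind forecast of 28.0 kcal/mol for the barrier in electronic energy above the separated molecules at ωB97M-V/def2-TZVP//B3LYP-D3(BJ)/def2-SVP in the gas phase came out 1.9 kcal/mol too low, which counts as a hit.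

What do the other kinds of energy make of the same saddle point? Zero-point energy is the vibrational energy that a molecule keeps even in its lowest state. With that term included, the climb comes out as a 30.1 kcal/mol barrier in electronic energy with zero-point energy above the separated molecules at ωB97M-V/def2-TZVP//B3LYP-D3(BJ)/def2-SVP in the gas phase. Enthalpy comes next, with a 29.6 kcal/mol barrier in enthalpy above the separated molecules at ωB97M-V/def2-TZVP//B3LYP-D3(BJ)/def2-SVP in the gas phase. Free energy then brings a 42.9 kcal/mol barrier in free energy (harmonic, 1 atm) above the separated molecules at ωB97M-V/def2-TZVP//B3LYP-D3(BJ)/def2-SVP in the gas phase. The low modes after Grimme bring a 43.4 kcal/mol barrier in free energy (low modes after Grimme, 1 atm) above the separated molecules at ωB97M-V/def2-TZVP//B3LYP-D3(BJ)/def2-SVP in the gas phase. The molar standard state brings a 41.0 kcal/mol barrier in free energy (harmonic, 1 M) above the separated molecules at ωB97M-V/def2-TZVP//B3LYP-D3(BJ)/def2-SVP in the gas phase. Both choices at once bring a 41.5 kcal/mol barrier in free energy (low modes after Grimme, 1 M) above the separated molecules at ωB97M-V/def2-TZVP//B3LYP-D3(BJ)/def2-SVP in the gas phase.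

From where does the count begin? The two partners also form a complex at the reactant end of the path, and that minimum is a second zero. Counted from this complex, the calculation has a 35.1 kcal/mol barrier in electronic energy above the complex of the two partners at ωB97M-V/def2-TZVP//B3LYP-D3(BJ)/def2-SVP in the gas phase. The same zero carries a 36.4 kcal/mol barrier in free energy (harmonic, 1 M) above the complex of the two partners at ωB97M-V/def2-TZVP//B3LYP-D3(BJ)/def2-SVP in the gas phase.

Where does the step lead? The path ends in `CO[C:2](=[CH2:3])[B:6](OC1CC1)OC1CC1`, with B6 on C2 and the former H6 on C3.

The step shows a reaction energy of -48.1 kcal/mol in electronic energy between the minima at the two ends of the path at ωB97M-V/def2-TZVP//B3LYP-D3(BJ)/def2-SVP in the gas phase. The path has a reaction energy of -49.0 kcal/mol in electronic energy between the minima at the two ends of the path at B3LYP-D3(BJ)/def2-SVP in the gas phase. The calculation reports a reaction energy of -58.0 kcal/mol in electronic energy between the separate, relaxed molecules of the two sides at ωB97M-V/def2-TZVP//B3LYP-D3(BJ)/def2-SVP in the gas phase. The blind forecast of -42.0 kcal/mol for the reaction energy in electronic energy between the separate, relaxed molecules of the two sides at ωB97M-V/def2-TZVP//B3LYP-D3(BJ)/def2-SVP in the gas phase came out 16.0 kcal/mol too high.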